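`CC1(C)[N:2](C)[C@@H:1]1C`

Study note, read off the drawing: a methyl group sits on each reacting atom, C1 and N2, and C1 also bears the hydrogen H1, in the step `CC1(C)[N:2](C)[C@@H:1]1C>>CC1(C)[NH+:2](C)[C-:1]1C`. The bonds that change in this step: a hydrogen-nitrogen bond forms and a carbon-hydrogen bond breaks; the members of its class, steps that start from one molecule, drawn from two public data sets and recomputed here, share this pattern. For the class it counts which bonds change and which of them share an atom, nothing else in the molecule; no member has more than 9 non-hydrogen atoms.

The reactant is an aziridine, a three-membered ring of one nitrogen and two carbons, with no formal charge on any atom. C1 is the ring carbon with one methyl group and H1, and it is drawn as a stereocentre. N2 is the ring nitrogen, with three bonds: to C1, to its methyl group and to the third ring atom. That third ring atom is an unlabelled carbon with two methyl groups and no hydrogen, bonded to both C1 and N2. H1 changes partner between two atoms that are directly bonded to each other: C1-H1 breaks and N2-H1 forms in the same step. In the product N2 bears the former H1 and a formal positive charge, and C1, with H1 gone, bears a formal negative charge. These two opposite charges sit on neighbouring ring atoms, and the product is an isomer of the reactant.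

In this class one molecule passes through the saddle point; its barriers here are measured from the minimum at the reactant end of the path, at B3LYP-D3(BJ)/def2-SVP, gas phase, on that level's own geometries and harmonic frequencies. A barrier with zero-point energy is the electronic barrier plus the change in the energy that vibrations retain at absolute zero. In electronic energy the barrier is 79.5 kcal/mol, with zero-point energy 75.9 kcal/mol: this step's correction comes to -3.6 kcal/mol. Over 197 counted steps of the class: a median correction of -3.7 kcal/mol, -4.3 kcal/mol to -3.2 kcal/mol for four in five; this step's correction lies inside that range. To estimate a further step of this class, take 3.7 kcal/mol off its electronic barrier and expect to be within 0.6 kcal/mol, as for at least four in five counted steps. Tried on this step: 79.5 kcal/mol with 3.7 kcal/mol taken off comes to 75.8 kcal/mol; the calculation gives 75.9 kcal/mol: 0.1 kcal/mol off, inside the margin.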